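Start with the groups on the drawing of `C[C@@:3]12C[C@@H](C3CCC3)[C@@H:1]([N:9]=[N:6]1)[N:2]=[N:7]2>>C[C:3]1=[N:6][N:9]=[CH:1][C@H](C2CCC2)C1.[N:2]#[N:7]`: C3 carries a methyl group, C1 carries one hydrogen, and the carbon next to C1 carries a cyclobutyl ring. The step drawn here, read from left to right, is a retro-Diels-Alder loss of dinitrogen from the bicyclic adduct of an azine and an alkene. The reactant `C[C@:3]12C[C@@H](C3CCC3)[C@H:1]([N:2]=[N:7]1)[N:9]=[N:6]2` is a cage with C3 and C1 as its two bridgeheads. Three bridges of two atoms each run between them. One bridge is N6 and N9, joined by a double bond, with N6 on C3 and N9 on C1. A second is N7 and N2, also joined by a double bond, with N7 on C3 and N2 on C1. The third is all carbon: a methylene group on C3 and, on C1, the carbon with the cyclobutyl ring and one hydrogen. Any two bridges, with the two bridgeheads, make a ring of six atoms. C3 has no hydrogen: its four neighbours are the methyl carbon, the methylene carbon, N6 and N7. The four neighbours of C1 are its hydrogen, the cyclobutyl-bearing carbon, N9 and N2. Two bonds break in this step, C3-N7 and N2-C1, and both belong to one bridge. That bridge leaves as `[N:2]#[N:7]`, with N7-N2 rising to a triple bond. On the nitrogen bridge that stays, C3-N6 rises to a double bond, C1-N9 rises to a double bond, and N9-N6 drops to a single bond. The carbon bridge, the methyl group and the cyclobutyl ring keep all their bonds. The new compound `C[C:3]1=[N:6][N:9]=[CH:1][C@H](C2CCC2)C1` is a single ring of six atoms, with two carbon-nitrogen double bonds linked through a nitrogen-nitrogen single bond, the methyl group on C3 and the hydrogen on C1. B3LYP-D3(BJ)/def2-SVP for energies, geometries and harmonic frequencies alike, an ideal gas at 298.15 K and 1 atm; in this class one molecule passes through the saddle point, and barriers count from the reactant at its lowest located minimum. A Gibbs free energy of activation adds to the electronic barrier the changes in zero-point energy, thermal enthalpy and, times minus the temperature, entropy. 9.9 kcal/mol in electronic energy, 7.6 kcal/mol in free energy: a correction of -2.3 kcal/mol. By itself the entropy term is -0.7 kcal/mol: on one molecule's way to the saddle point, translation and nearly all rotation stay as they were. Over 214 counted reactions of the class: a median of -2.2 kcal/mol, -2.4 kcal/mol to -1.9 kcal/mol for four in five; here it lies inside that range. A margin of 0.3 kcal/mol around the electronic barrier less 2.2 kcal/mol took in at least four in five of these reactions: keep it for a further reaction. For this reaction the median correction gives 7.7 kcal/mol, the computed barrier 7.6 kcal/mol: a gap of 0.1 kcal/mol, inside the margin.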